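Which groups sit on the reacting atoms? The reaction as drawn is `Br[C:9]([CH:7]=[CH2:3])=[CH2:8].C[C:1]#[C:5]C#N>>C[C:1]1=[C:5](C#N)[CH2:8][C:9](Br)=[CH:7][CH2:3]1`. On the alkyne, C1 carries a methyl group and C5 a cyano group. On the other molecule, C3 and C8 are methylene ends, C7 carries one hydrogen, and C9, next to C8, carries the bromine. What must change? The bonds C3-C1 and C8-C5 form and close a ring of six atoms. C9-C8 and C3-C7 drop to single bonds, C1-C5 drops from a triple to a double bond, and C7-C9 rises to a double bond. The step drawn here, read from left to right, is a Diels-Alder reaction with an alkyne as the dienophile.

What could one foresee from these drawings alone? The forecaster reasoned that the cyano group would lower the empty orbital of the alkyne. It thought that the bromine would neither strongly help nor strongly hinder the diene. It also expected the linear triple bond to resist bending, and it expected the diene to pay a price for reaching the s-cis conformation. The forecaster reasoned that the step would release energy because two new sigma bonds would replace pi bonds. It also thought that an alkyne would release more than an alkene because the product would keep a full double bond.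

Before any energy is quoted, what does a barrier here refer to? Unless something else is named, barriers are counted from the separated molecules and given in electronic energy, in the gas phase, at ωB97M-V/def2-TZVP//B3LYP-D3(BJ)/def2-SVP. How high is the saddle point, then? The calculation arrives at a 23.3 kcal/mol barrier in electronic energy above the separated molecules at ωB97M-V/def2-TZVP//B3LYP-D3(BJ)/def2-SVP in the gas phase. The blind forecast of 23.0 kcal/mol for the barrier in electronic energy above the separated molecules at ωB97M-V/def2-TZVP//B3LYP-D3(BJ)/def2-SVP in the gas phase came out 0.3 kcal/mol too low, which counts as a hit.

Is a bare electronic energy the quantity to trust? Zero-point energy is the vibrational energy that a molecule keeps even at absolute zero. With that term counted in, the calculation shows a 24.6 kcal/mol barrier in electronic energy with zero-point energy above the separated molecules at ωB97M-V/def2-TZVP//B3LYP-D3(BJ)/def2-SVP in the gas phase. Enthalpy is the next question, and it brings a 24.0 kcal/mol barrier in enthalpy above the separated molecules at ωB97M-V/def2-TZVP//B3LYP-D3(BJ)/def2-SVP in the gas phase. What of free energy? The harmonic treatment brings a 36.3 kcal/mol barrier in free energy (harmonic, 1 atm) above the separated molecules at ωB97M-V/def2-TZVP//B3LYP-D3(BJ)/def2-SVP in the gas phase. How much does the handling of the low modes matter? The treatment after Grimme brings a 36.9 kcal/mol barrier in free energy (low modes after Grimme, 1 atm) above the separated molecules at ωB97M-V/def2-TZVP//B3LYP-D3(BJ)/def2-SVP in the gas phase. The standard state still has to be named. Taken as molar, it yields a 34.4 kcal/mol barrier in free energy (harmonic, 1 M) above the separated molecules at ωB97M-V/def2-TZVP//B3LYP-D3(BJ)/def2-SVP in the gas phase, and the Grimme variant of the same state yields a 35.0 kcal/mol barrier in free energy (low modes after Grimme, 1 M) above the separated molecules at ωB97M-V/def2-TZVP//B3LYP-D3(BJ)/def2-SVP in the gas phase.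

Where should the count begin? All of these barriers count from the separated molecules. A second starting point is the complex of the two partners, and from there the calculation yields a 25.9 kcal/mol barrier in electronic energy above the complex of the two partners at ωB97M-V/def2-TZVP//B3LYP-D3(BJ)/def2-SVP in the gas phase. On the same footing, the molar free energy comes to a 30.6 kcal/mol barrier in free energy (harmonic, 1 M) above the complex of the two partners at ωB97M-V/def2-TZVP//B3LYP-D3(BJ)/def2-SVP in the gas phase.

Where does the step lead, once the barrier is passed? The calculation finds a -65.1 kcal/mol reaction energy in electronic energy between the separate, relaxed molecules of the two sides at ωB97M-V/def2-TZVP//B3LYP-D3(BJ)/def2-SVP in the gas phase. The blind forecast of -52.0 kcal/mol for the reaction energy in electronic energy between the separate, relaxed molecules of the two sides at ωB97M-V/def2-TZVP//B3LYP-D3(BJ)/def2-SVP in the gas phase came out 13.1 kcal/mol too high. The path yields a -62.5 kcal/mol reaction energy in electronic energy between the minima at the two ends of the path at ωB97M-V/def2-TZVP//B3LYP-D3(BJ)/def2-SVP in the gas phase. The same path also yields a -60.7 kcal/mol reaction energy in electronic energy between the minima at the two ends of the path at B3LYP-D3(BJ)/def2-SVP in the gas phase.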